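The allyl member: `C=CC[N:5]=[N+:1]=[N-:9].CCOC[C:3]#[CH:6]>>C=CC[n:5]1[n:1][n:9][c:3](COCC)[cH:6]1`. The methyl member: `C[N:5]=[N+:1]=[N-:9].CCOC[C:3]#[CH:6]>>CCOC[c:3]1[n:9][n:1][n:5](C)[cH:6]1`. One class holds both reactions shown: taken from left to right as drawn, either one is a 1,3-dipolar cycloaddition of an azide to an alkyne.

The alkyne is the same in the allyl member and the methyl member: a terminal triple bond C3-C6, with hydrogen on C6 and an ethoxymethyl group on C3. The left-hand side of each member holds that alkyne and an organic azide, a chain of three nitrogens N5, N1, N9, drawn with double bonds N5-N1 and N1-N9, a positive charge on N1 and a negative charge on N9. The right-hand side of each member is one molecule, a triazole: a five-membered ring of N5, N1, N9, C3 and C6, with no formal charges. Two bonds are new there, N5-C6 and N9-C3. No pair of atoms bonded on the left-hand side comes apart. What is gone is the drawn bonding: the triple bond between C3 and C6 and the two double bonds of the azide chain, and those three atom pairs stay as ring bonds. The one changed group is the substituent on N5: allyl in the allyl member, methyl in the methyl member. On both sides it sits directly on N5, an atom that gains the new bond to C6. The double bond of the allyl group stands one methylene away from N5.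

Two reaction energies within 1.0 kcal/mol of each other are too close to call; otherwise the more negative one is named as the lower; the four reaction energies are electronic energies, computed for the gas phase; both reaction energies are defined alike: the difference between the separate, relaxed molecules of the two sides, with the left-hand side subtracted; structures are not part of the comparison: reactants and products are those optimised at B3LYP-D3(BJ)/def2-SVP for both levels. At B3LYP-D3(BJ)/def2-SVP the allyl member shows a reaction energy of -76.2 kcal/mol, the methyl member one of -76.8 kcal/mol; neither is named as the lower, since 0.6 kcal/mol is too close to call. The allyl member's reaction energy at B3LYP-D3(BJ)/def2-TZVP amounts to -67.7 kcal/mol, the methyl member's to -68.8 kcal/mol: a difference of 1.1 kcal/mol, and the methyl member lies lower. The methyl member's reaction energy less the allyl member's equals the energy of an exchange on paper, in which the methyl member's reaction runs forwards and the allyl member's backwards. From B3LYP-D3(BJ)/def2-SVP to B3LYP-D3(BJ)/def2-TZVP, +8.5 kcal/mol is the shift of the allyl member's reaction energy and +8.0 kcal/mol that of the methyl member's; with its sign, the difference is -0.6 kcal/mol before and -1.1 kcal/mol after the change, 0.5 kcal/mol apart. Within the class (420 counted pairs from 327 reactions), the median shift of a reaction energy is 8.3 kcal/mol in size, the median change of a difference 0.5 kcal/mol; eight in ten differences change by 0.9 kcal/mol or less; for the 264 pairs that can be ranked at B3LYP-D3(BJ)/def2-SVP, the ranking at B3LYP-D3(BJ)/def2-TZVP is the same in 236, reversed in none and too close to call in 28; this pair is one of the pairs counted for the class. If a further pair from the class is to be judged, no correction is applied: the difference at B3LYP-D3(BJ)/def2-SVP is taken over at B3LYP-D3(BJ)/def2-TZVP, and eight times out of ten that misses by 0.9 kcal/mol or less; of the 264 ranked pairs the ranking survives in 236; single reaction energies are shifted at least twice as much, 8.3 kcal/mol against 0.5 kcal/mol in the median; agreement between the two settings is counted; the accuracy of either level is a separate matter. For this pair the rule is off by 0.5 kcal/mol, a miss within the 0.9 kcal/mol that covers eight pairs in ten; and a ranking is possible at B3LYP-D3(BJ)/def2-TZVP (the methyl member lower) but not at B3LYP-D3(BJ)/def2-SVP.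

How often such an estimate holds was counted on some computed cases of the class; for further cases it may hold less often.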